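`COc1ccc([C:5]#[N+:8][N-:1][C:2](OC)=[CH2:3])cc1`

I start with what both reactions share. The chain is identical. C5 is triply bonded to N8. N8 carries the positive charge and is bonded to N1. N1 carries the negative charge and is bonded to C2, and C2 holds a methoxy group and a double bond to the methylene end, C3. Here is one member: `COc1ccc([C:5]#[N+:8][N-:1][C:2](OC)=[CH2:3])cc1>>COc1ccc([C:5]2=[N:8][N:1]=[C:2](OC)[CH2:3]2)cc1`. Here is the other: `COc1cccc([C:5]#[N+:8][N-:1][C:2](OC)=[CH2:3])c1>>COc1cccc([C:5]2=[N:8][N:1]=[C:2](OC)[CH2:3]2)c1`.

I read the drawings next. One bond forms, C5-C3, and it closes the ring. N1-C2 rises to a double bond. C2-C3 drops to a single bond. C5-N8 is drawn triple on the left and double on the right. Each product is a five-membered ring.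

Now the change. C5 gains a bond, and it also bears the aryl ring. That ring is the 4-methoxyphenyl group in one member and the 3-methoxyphenyl group in the other. The methoxy group that moves sits out on the ring, away from the atoms that react.

I have three questions. How high is each barrier? What does each transition state look like? Where does each step end?

I take the barrier first, and I fix my terms: here the level is ωB97M-V/def2-TZVP//B3LYP-D3(BJ)/def2-SVP in the gas phase, energies are told in electronic energy and a barrier is measured from the reactant at its lowest located minimum, save where something else is named. Now I set the two members side by side: going from the 3-methoxyphenyl member to the 4-methoxyphenyl member lowers the barrier in electronic energy above the reactant at its lowest located minimum at ωB97M-V/def2-TZVP//B3LYP-D3(BJ)/def2-SVP in the gas phase by 1.3 kcal/mol, from 12.1 kcal/mol to 10.8 kcal/mol.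

On to the transition states. The group hangs on C5, so I ask about the forming bond at that carbon. How long is C5-C3 at the saddle point? In the optimised structures, C5-C3 at the transition state of the 3-methoxyphenyl member, 2.49 Å, and that bond at the transition state of the 4-methoxyphenyl member, 2.48 Å, are about the same.

How much of the step is done there? I need a gauge of progress, and bond orders are Wiberg bond orders in the IAO basis, at B3LYP-D3(BJ)/def2-SVP. I commit to the computed answer: the transition state is early in both members.

Now the end of the path, with the ring closed. I compare the two products with their reactants: the reaction energy in electronic energy between the reactant and the product, each at its lowest located minimum at ωB97M-V/def2-TZVP//B3LYP-D3(BJ)/def2-SVP in the gas phase for the 3-methoxyphenyl member, -55.9 kcal/mol, and that for the 4-methoxyphenyl member, -55.4 kcal/mol, are about the same.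

One check remains. The barrier in electronic energy above the reactant at its lowest located minimum at B3LYP-D3(BJ)/def2-SVP in the gas phase for the 4-methoxyphenyl member, 13.7 kcal/mol, is lower than that for the 3-methoxyphenyl member, 14.8 kcal/mol.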